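I start with the bonds: in `CC(=O)OC[C:9](=[CH2:4])[CH2:6][O:3][C:8](C)=[S:1]>>CC(=O)OC[C:9]([CH2:4][S:1][C:8](C)=[O:3])=[CH2:6]`, S1-C4 has to form and O3-C6 has to break. Now I read the left side. O3 is bonded to C6, C6 to C9, and C9 carries a double bond to C4. C8 holds O3, a methyl group and a double bond to S1. On the right, S1 is bonded to C4, and C9 has its double bond to C6. So C9-C4 drops to a single bond and C6-C9 rises to a double bond. S1-C8 drops to a single bond and C8-O3 rises to a double bond. The arm with the ester group on C9 stays as it is.

The step drawn here, read from left to right, is a concerted [3,3] rearrangement of an O-allylic thiono compound to the S-allylic thiolo compound.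

I take the saddle point and the minima on both sides as optimised at B3LYP-D3(BJ)/def2-SVP in the gas phase. At the saddle point the reacting atoms form a ring of six atoms, a chair. Every other level is a single point on those structures. Two questions stay open. How high is this saddle point above the reactant? How far does that number differ from level to level?

Read every energy as electronic energy at B3LYP-D3(BJ)/def2-SVP in the gas phase unless the sentence names something else, and every barrier as measured from the reactant at its lowest located minimum. I begin where the geometry was found: the step costs a barrier of 28.6 kcal/mol in electronic energy above the reactant at its lowest located minimum at B3LYP-D3(BJ)/def2-SVP in the gas phase. Now the single points, one functional after another, one basis set after another. The next entry is a barrier of 32.3 kcal/mol in electronic energy above the reactant at its lowest located minimum at B3LYP/def2-SVP//B3LYP-D3(BJ)/def2-SVP in the gas phase. I write down a barrier of 35.2 kcal/mol in electronic energy above the reactant at its lowest located minimum at M06-2X/6-31G(d)//B3LYP-D3(BJ)/def2-SVP in the gas phase. Then comes a barrier of 34.2 kcal/mol in electronic energy above the reactant at its lowest located minimum at M06-2X/6-311+G(d,p)//B3LYP-D3(BJ)/def2-SVP in the gas phase. My last barrier is a barrier of 33.5 kcal/mol in electronic energy above the reactant at its lowest located minimum at ωB97X-D/6-311+G(d,p)//B3LYP-D3(BJ)/def2-SVP in the gas phase.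

Now the two ends of the step. How far apart do reactant and product lie? I start again from the geometry's own level, with a -17.3 kcal/mol reaction energy in electronic energy between the reactant and the product, each at its lowest located minimum at B3LYP-D3(BJ)/def2-SVP in the gas phase. The next entry is a -12.7 kcal/mol reaction energy in electronic energy between the reactant and the product, each at its lowest located minimum at B3LYP/def2-SVP//B3LYP-D3(BJ)/def2-SVP in the gas phase. I note a -13.6 kcal/mol reaction energy in electronic energy between the reactant and the product, each at its lowest located minimum at M06-2X/6-31G(d)//B3LYP-D3(BJ)/def2-SVP in the gas phase. Then comes a -14.9 kcal/mol reaction energy in electronic energy between the reactant and the product, each at its lowest located minimum at M06-2X/6-311+G(d,p)//B3LYP-D3(BJ)/def2-SVP in the gas phase. The list closes with a -16.1 kcal/mol reaction energy in electronic energy between the reactant and the product, each at its lowest located minimum at ωB97X-D/6-311+G(d,p)//B3LYP-D3(BJ)/def2-SVP in the gas phase.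

Now I set the barriers against the geometry's own level, in the same order. I take the dispersion term by itself. At B3LYP-D3(BJ)/def2-SVP, in electronic energy, the D3(BJ) dispersion term lowers the barrier, counted from the reactant at its lowest located minimum, by 3.7 kcal/mol. I move on to the next single point. In electronic energy in the gas phase, the change from B3LYP-D3(BJ)/def2-SVP to M06-2X/6-31G(d)//B3LYP-D3(BJ)/def2-SVP raises the barrier, counted from the reactant at its lowest located minimum, by 6.6 kcal/mol. I keep going with the larger name on my list. In electronic energy in the gas phase, the change from B3LYP-D3(BJ)/def2-SVP to M06-2X/6-311+G(d,p)//B3LYP-D3(BJ)/def2-SVP raises the barrier, counted from the reactant at its lowest located minimum, by 5.6 kcal/mol. One single point remains. In electronic energy in the gas phase, the change from B3LYP-D3(BJ)/def2-SVP to ωB97X-D/6-311+G(d,p)//B3LYP-D3(BJ)/def2-SVP raises the barrier, counted from the reactant at its lowest located minimum, by 4.9 kcal/mol.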